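The two reactants are the ether `C[CH2:3][O:5]C` and the amino-substituted allene `C=[C:2]=[CH:7]N`. In the ether, O5 carries a methyl group on one side and the methylene carbon C3 on the other, and C3 in turn carries a methyl group. In the allene, C2 is the middle carbon of the cumulated system, with a terminal methylene group on one side and C7 on the other. C7 bears one hydrogen and the amino group. The product `C=[C:2]([CH2:3]C)[CH:7](N)[O:5]C` keeps the double bond from C2 to the terminal methylene group. Between the two drawings, C3-O5 breaks, C3-C2 forms and O5-C7 forms, while C7-C2 drops to a single bond. The ethyl group is bonded to C2 in the product, and the methoxy group is bonded to C7 next to the nitrogen. The four reacting atoms C3, O5, C7 and C2 make up a ring of four atoms at the saddle point.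

The forecaster reasoned that the amino group would push electron density onto C2 and would support positive charge at C7. It reasoned that the ethyl carbon C3 would then leave the oxygen with cationic character and would be caught by C2. The forecaster thought that such a shift of a primary alkyl group should be costly, and it expected no help from the methyl group on O5. The forecaster argued that the four-membered arrangement should add to the cost, and from these points it arrived at its figure for the barrier. For the geometry, the forecaster expected C3-O5 to be stretched, because it thought that loosening this bond was what would allow the ethyl fragment to shift. It expected C3-C2 to be long still, and it judged that the breaking bond should be further along than this forming one.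

What does the ring look like at the saddle point? The calculation gives C3-C2 at 2.24 Å and O5-C7 at 2.13 Å and C3-O5 at 2.04 Å at the transition state. On the forming carbon-carbon bond: the forecast of 2.15 Å for C3-C2 was 0.09 Å too short, which counts as a hit. On the breaking carbon-oxygen bond: the forecast of 1.98 Å for C3-O5 was 0.06 Å too short, which counts as a hit.

How far each bond has changed calls for bond orders; charges are IAO charges and bond orders are Wiberg bond orders in the IAO basis, at B3LYP-D3(BJ)/def2-SVP on the data set's geometries. On how far each has come: C3-O5 stands at 55% of its change in bond order at the transition state, C3-C2 stands at 39% of its change in bond order, and O5-C7 stands at 28% of its change in bond order. For the two bonds to oxygen, at the transition state, C3-O5 is further along than O5-C7. On the two bonds to C3: the blind forecast that C3-O5 would be further along than C3-C2 at the transition state has the numbers leaning in its favour: they put C3-O5 ahead, though not by enough on every measure for a firm call. The former double bond of the allene shows a bond order of 1.36 for C7-C2 at the transition state. Where does the charge sit in the ring? The calculation gives -0.53 e on O5 and 0.10 e on C7, and for the two carbon atoms of the new carbon-carbon bond it gives -0.09 e on C3 and -0.10 e on C2. As to the position of the saddle point between the two sides, the transition state is central.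

The remaining question is what this ring costs in energy. On the convention: what follows is electronic energy at B3LYP-D3/TZVP in the gas phase wherever nothing else is named, with each barrier counted from the separate reactants, each as the data set optimised it on its own. Bond orders and charges are ours, at B3LYP-D3(BJ)/def2-SVP on the geometries of the RGD1 data set; the energies are that set's own, at B3LYP-D3/TZVP; the set assigned the saddle point to this reaction with a trained classifier, and it reports no path followed from it at a DFT level. For the forward direction the calculation gives a 72.6 kcal/mol barrier in electronic energy at B3LYP-D3/TZVP in the gas phase (above the separate reactants, each as the data set optimised it on its own). On this height: the blind forecast of 42.0 kcal/mol for the barrier in electronic energy at B3LYP-D3/TZVP in the gas phase (above the separate reactants, each as the data set optimised it on its own) was 30.6 kcal/mol too low. Comparing the two sides, the calculation gives a -32.3 kcal/mol reaction energy in electronic energy at B3LYP-D3/TZVP in the gas phase (between the molecules of the two sides, each as the data set optimised it on its own). For the way back it gives a reverse barrier of 104.9 kcal/mol in electronic energy at B3LYP-D3/TZVP in the gas phase (above the product as the data set optimised it on its own).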